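Start from the drawing: `[CH2:4]=[N+:1]=[N-:3].C[C:6]#[C:7]c1ccc(Cl)cc1>>C[C:6]1=[C:7](c2ccc(Cl)cc2)[N:3]=[N:1][CH2:4]1`. C4 is a bare methylene end and N3 is the terminal nitrogen, with N1 between them. On the alkyne, C6 bears a methyl group and C7 bears the chlorophenyl ring. Two bonds form, C4-C6 and N3-C7, and a ring of five atoms closes. In the product, C4 is a saturated ring carbon, and double bonds join C6 to C7 and N1 to N3.

As drawn, from left to right, this step is a 1,3-dipolar cycloaddition of a diazo compound to an alkyne.

From these structures the forecaster reasoned that the alkyne was a rather unactivated partner. It reasoned that the para chlorine would lower the alkyne's accepting orbital only modestly. The forecaster expected the filled orbital of the diazo compound to work mainly with the empty orbital of the alkyne. With so little activation, the barrier should be clearly higher than for an ester-activated alkyne. The forecaster reasoned that trading an alkyne pi bond and the pi system of the diazo unit for two sigma bonds would release a lot of energy. It expected the double bond conjugated to the ring to recover some stabilization. The forecaster thought that the saturated C4 would keep the energy release somewhat below that of a tautomer of the product.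

How high is the climb? What follows is electronic energy at ωB97M-V/def2-TZVP on geometries from B3LYP-D3(BJ)/def2-SVP in the gas phase, with each barrier counted from the separated molecules, wherever nothing else is named. The calculation finds a 19.2 kcal/mol barrier above the separated molecules, in electronic energy at ωB97M-V/def2-TZVP//B3LYP-D3(BJ)/def2-SVP in the gas phase. The blind forecast of 15.0 kcal/mol for the barrier in electronic energy above the separated molecules at ωB97M-V/def2-TZVP//B3LYP-D3(BJ)/def2-SVP in the gas phase turned out 4.2 kcal/mol too low.

Zero-point energy is the vibrational energy a molecule keeps even at absolute zero. With that term included, the saddle point stands at a 20.7 kcal/mol barrier above the separated molecules, in electronic energy with zero-point energy at ωB97M-V/def2-TZVP//B3LYP-D3(BJ)/def2-SVP in the gas phase. Enthalpy comes next, with a 19.9 kcal/mol barrier above the separated molecules, in enthalpy at ωB97M-V/def2-TZVP//B3LYP-D3(BJ)/def2-SVP in the gas phase. Free energy is the figure a synthetic chemist reaches for, and here it comes to a 32.2 kcal/mol barrier above the separated molecules, in free energy (harmonic, 1 atm) at ωB97M-V/def2-TZVP//B3LYP-D3(BJ)/def2-SVP in the gas phase. A different handling of the low modes leads to a 32.5 kcal/mol barrier above the separated molecules, in free energy (low modes after Grimme, 1 atm) at ωB97M-V/def2-TZVP//B3LYP-D3(BJ)/def2-SVP in the gas phase. A switch of standard state leads to a 30.3 kcal/mol barrier above the separated molecules, in free energy (harmonic, 1 M) at ωB97M-V/def2-TZVP//B3LYP-D3(BJ)/def2-SVP in the gas phase. With the low modes handled the other way again, the entry is a 30.6 kcal/mol barrier above the separated molecules, in free energy (low modes after Grimme, 1 M) at ωB97M-V/def2-TZVP//B3LYP-D3(BJ)/def2-SVP in the gas phase.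

Now hold the structures still and change the method. Keeping the structures of the saddle point and of the minima on both sides as B3LYP-D3(BJ)/def2-SVP gave them, the barrier in electronic energy above the separated molecules in the gas phase is 15.7 kcal/mol at B3LYP-D3(BJ)/def2-SVP, 20.7 kcal/mol at M06-2X/def2-TZVP, 18.8 kcal/mol at ωB97X-D/def2-SVP and 19.2 kcal/mol at ωB97M-V/def2-TZVP. Taking the first of those as the reference, going from B3LYP-D3(BJ)/def2-SVP to M06-2X/def2-TZVP//B3LYP-D3(BJ)/def2-SVP, in electronic energy in the gas phase, raises the barrier, counted from the separated molecules, by 5.0 kcal/mol. Likewise, going from B3LYP-D3(BJ)/def2-SVP to ωB97X-D/def2-SVP//B3LYP-D3(BJ)/def2-SVP, in electronic energy in the gas phase, raises the barrier, counted from the separated molecules, by 3.1 kcal/mol.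

Where does the step lead? The calculation has a -55.1 kcal/mol reaction energy between the separate, relaxed molecules of the two sides, in electronic energy at ωB97M-V/def2-TZVP//B3LYP-D3(BJ)/def2-SVP in the gas phase. The blind forecast of -45.0 kcal/mol for the reaction energy in electronic energy between the separate, relaxed molecules of the two sides at ωB97M-V/def2-TZVP//B3LYP-D3(BJ)/def2-SVP in the gas phase turned out 10.1 kcal/mol too high. The path shows a -51.4 kcal/mol reaction energy between the minima at the two ends of the path, in electronic energy at ωB97M-V/def2-TZVP//B3LYP-D3(BJ)/def2-SVP in the gas phase. It also shows a -47.8 kcal/mol reaction energy between the minima at the two ends of the path, in electronic energy at B3LYP-D3(BJ)/def2-SVP in the gas phase.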